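The starting material is a bicyclic ether, a five-membered ring holding one oxygen and sharing an edge with a cyclopropane; the product is an open-chain aldehyde with a cis double bond in the chain: `C1[C@H:8]2[CH2:6][CH2:7][O:4][C@@H:3]12>>C(/[CH:8]=[CH:6]\[CH3:7])[CH:3]=[O:4]`. Three bonds break, C6-H6, C8-C3 and C7-O4, and one bond forms, C7-H6. At the transition state the reacting atoms form a ring of six atoms.

In e, and in the order reactant end of the path, transition state, product end, the named atoms bear these IAO charges, at B3LYP-D3(BJ)/def2-SVP: H6 0.13, 0.21, 0.14; C6 -0.25, -0.20, -0.11; C8 -0.15, -0.23, -0.16; C3 0.08, 0.17, 0.27; O4 -0.38, -0.45, -0.38; C7 -0.04, -0.20, -0.40. C7 is the methylene carbon next to the ring oxygen O4, and in the product it is the carbon of the methyl group; in the calculation, the largest shift toward negative charge among the named atoms on the way to the transition state is C7's: 0.16 e. About half of the shift in charge on the named atoms is done by the transition state.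

Bond by bond, the Wiberg order (IAO basis, at B3LYP-D3(BJ)/def2-SVP) at the reactant end of the path, the transition state, the product end: C7-H6 0.00, 0.25, 0.95; C6-H6 0.95, 0.64, 0.00; C8-C3 0.95, 0.36, 0.02; C7-O4 0.96, 0.29, 0.00; C8-C6 1.01, 1.25, 1.91; O4-C3 0.98, 1.56, 1.93. C7-O4 is the ether bond on the methylene side of the oxygen, and C7-H6 is the new bond to the hydrogen that comes from the neighbouring ring carbon C6; among the bonds that form or break the one furthest along at the transition state is C7-O4, which breaks, at 71% of its change in bond order; the one least far along is C7-H6, which forms, at 27%. A synchronicity of 1 would mean that the bonds that form or break (C7-H6, C6-H6, C8-C3 and C7-O4) have all gone through the same share of their change in bond order at the transition state; it is 0.74, and the bonds that only change their order are not counted in it. C7 is the one carbon that takes part in both the ether cleavage and the hydrogen transfer. Reactant end of the path, transition state, product end: in that order, the sum of the Wiberg orders of the changing bonds that end at one atom: C7 (C7-H6 and C7-O4): 0.96, 0.54, 0.95, the transition state's the lowest of the three. For the opening of both rings of this ether to the aldehyde, the calculation gives a barrier in electronic energy above the minimum at the reactant end of the path at ωB97M-V/def2-TZVP//B3LYP-D3(BJ)/def2-SVP in the gas phase that comes to 72.9 kcal/mol.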